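On seeing the structures, the forecaster thought of a ring closure driven by opposite polarisation of the two reacting molecules. The drawn reaction is `F[C:5]([CH:8]=[CH2:4])=[CH2:3].O=C(C(F)(F)F)[CH:9]=[CH2:6]>>O=C(C(F)(F)F)[C@H:9]1[CH2:4][CH:8]=[C:5](F)[CH2:3][CH2:6]1`, and partner A is `[CH2:4]=[CH:8][C:5](=[CH2:3])F`, which bears C3, C4, C5 and C8, and partner B is `[CH2:6]=[CH:9]C(=O)C(F)(F)F`, which bears C6 and C9. Read off the drawing, C3-C6 forms and C4-C9 forms, closing a six-membered carbocycle in the product. The fluorine stands on C5, which is joined to C3 and C8. The trifluoroacetyl group stands on C9, and C6 is the unsubstituted methylene end of that alkene.

The forecaster reasoned that the trifluoroacetyl group would pull density out of the alkene, and that the empty orbital would have its largest lobe on C6. It reasoned that the fluorine would act as a donor through its lone pairs, and that the occupied orbital of the diene would be enlarged at C3. The contact between C3 and C6 was therefore expected to be the tighter of the two at the saddle point, and the contact between C4 and C9 was expected to stay longer. The forecaster argued that such a pairing of reactants should give a barrier below that of unactivated partners. It also expected both new bonds to be long at the top of the climb, with the transition state early.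

The geometry comes before the energies. In the optimised saddle point the reacting atoms form a ring of six atoms, in the endo arrangement, with the trifluoroacetyl carbonyl group s-cis to the C6-C9 double bond. The bond next to the fluorinated carbon appears there with C3-C6 measuring 2.04 Å at the transition state. The forecast of 2.15 Å for C3-C6 came out 0.11 Å too long, which counts as a hit. The other contact, at the substituted carbon of partner B, is found with C4-C9 measuring 2.73 Å. On this distance, the forecast of 2.50 Å for C4-C9 came out 0.23 Å too short. For scale, the finished ring has C4-C9 measuring 1.54 Å at the product end of the path and C3-C6 measuring 1.54 Å.

How far the electrons have moved is a separate question from the distances. A word on definitions: the charges are IAO charges and the bond orders are of Wiberg's kind, in the IAO basis, at B3LYP-D3(BJ)/def2-SVP. By this count C3-C6 has covered 46% of the way to its product bond order at the transition state, whereas C4-C9 has covered 15% of the way to its product bond order. The calculation also reports that on average the two forming bonds stand at 31% of their change in bond order. As to the position of the saddle point along the path, the blind forecast that the transition state would be early holds: the transition state is early. The charge flow between the fragments can be stated as well: partner A has given up 0.20 e of charge at the transition state, and partner B has taken up 0.20 e of charge at the transition state. The frontier orbitals of the separate molecules give a gap of 4.0 eV from the HOMO of partner A to the LUMO of partner B at B3LYP-D3(BJ)/def2-SVP, set against a gap of 6.6 eV from the HOMO of partner B to the LUMO of partner A at B3LYP-D3(BJ)/def2-SVP.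

The energies remain. The convention is this: barriers are counted from the separated molecules; unless something else is named they are given in electronic energy, in the gas phase, at ωB97M-V/def2-TZVP//B3LYP-D3(BJ)/def2-SVP. The ring closure as a whole comes with a reaction energy of -47.0 kcal/mol in electronic energy between the separate, relaxed molecules of the two sides at ωB97M-V/def2-TZVP//B3LYP-D3(BJ)/def2-SVP in the gas phase. At the level of the geometry optimisation itself the climb amounts to a barrier of 5.6 kcal/mol in electronic energy above the separated molecules at B3LYP-D3(BJ)/def2-SVP in the gas phase. With the refined single-point energy the same saddle point stands at a barrier of 13.2 kcal/mol in electronic energy above the separated molecules at ωB97M-V/def2-TZVP//B3LYP-D3(BJ)/def2-SVP in the gas phase. Against that value, the blind forecast of 13.0 kcal/mol for the barrier in electronic energy above the separated molecules at ωB97M-V/def2-TZVP//B3LYP-D3(BJ)/def2-SVP in the gas phase came out 0.2 kcal/mol too low, which counts as a hit.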